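`COC(=O)[C:3]1=[C:1](C)[CH2:4][S@@:6](=O)[O:8][CH2:2]1>>COC(=O)[C:3]([C:1](C)=[CH2:4])=[CH2:2].O=[S:6]=[O:8]`

`CC(C)C[C:3]1=[C:1](C)[CH2:4][S@@:6](=O)[O:8][CH2:2]1>>CC(C)C[C:3]([C:1](C)=[CH2:4])=[CH2:2].O=[S:6]=[O:8]`

The two reactions shown share their class: either one, taken from left to right as drawn, is a retro-hetero-Diels-Alder loss of sulfur dioxide from a sultine to a diene.

Both the methoxycarbonyl member and the isobutyl member start from the same kind of ring and give up the same small molecule. In each, the left-hand side is one molecule: a six-membered sultine ring running C3, C1, C4, S6, O8, C2, with a methyl group on C1, a double bond between C1 and C3, and a doubly bonded oxygen on S6. The right-hand side is two molecules: sulfur dioxide, which takes S6 and O8, and an open-chain diene with C2 and C4 as its methylene ends.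

Going by the drawings, C4-S6 and C2-O8 break, and the ring is gone. C4-C1 rises to a double bond, C3-C2 rises to a double bond, and O8-S6 rises to a double bond. C1-C3 drops to a single bond.

The one thing changed is the group on C3: an ester group in the methoxycarbonyl member, a saturated chain in the isobutyl member. On the left-hand side it sits on a ring carbon, next to C2, which loses O8. C3 is itself an atom whose bonds change: C1-C3 and C3-C2 both end on it. On the right-hand side the group stands on the same atom, an inner carbon of the diene.

Neither the kind of energy nor the level changes: each number is an electronic reaction energy at B3LYP-D3(BJ)/def2-SVP; reaction energies are ranked with their signs, the more negative being the lower, and not ranked at 1.0 kcal/mol or less apart; both reaction energies are defined alike: the difference between the separate, relaxed molecules of the two sides, with the left-hand side subtracted; structures are not part of the comparison: reactants and products are the gas-phase ones in both media.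

In the gas phase the reaction energy of the methoxycarbonyl member is 16.9 kcal/mol and that of the isobutyl member 18.2 kcal/mol; the difference comes to 1.3 kcal/mol, and the lower value belongs to the methoxycarbonyl member.

The methoxycarbonyl member's reaction energy in a conductor-like polarizable continuum model of toluene amounts to 17.5 kcal/mol, the isobutyl member's to 18.5 kcal/mol; with a difference of 1.0 kcal/mol no lower member is named.

The difference, the isobutyl member's reaction energy less the methoxycarbonyl member's, is what a formal exchange would cost or give: the isobutyl member's reaction forwards together with the methoxycarbonyl member's backwards.

The methoxycarbonyl member's reaction energy shifts by +0.6 kcal/mol between the gas phase and the conductor-like model of toluene; the isobutyl member's shifts by +0.3 kcal/mol; that takes the difference from +1.3 kcal/mol to +1.0 kcal/mol: a change of 0.3 kcal/mol.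

Within the class (306 counted pairs from 266 reactions), this change of medium shifts a reaction energy by 0.4 kcal/mol and the difference within a pair by 0.2 kcal/mol, median sizes; in eight pairs out of ten the difference changes by at most 0.4 kcal/mol; for the 159 pairs that can be ranked in the gas phase, the ranking in the conductor-like model of toluene is the same in 148, reversed in none and too close to call in 11; the pairs counted for the class include this pair.

If a pair is a new one of this class, the difference in the gas phase serves as the estimate in the conductor-like model of toluene, to within 0.4 kcal/mol eight times out of ten; of the 159 ranked pairs the ranking survives in 148; single reaction energies are shifted at least twice as much, 0.4 kcal/mol against 0.2 kcal/mol in the median; the 0.4 kcal/mol reflects how the differences scatter, not how accurate the continuum model is.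

This pair: a change of 0.3 kcal/mol in the difference, within the 0.4 kcal/mol that covers eight pairs in ten; and a ranking is possible in the gas phase (the methoxycarbonyl member lower) but not in the conductor-like model of toluene.

How often such an estimate holds was counted on some computed cases of the class; for further cases it may hold less often.

The def2-SVP basis is too small for the bonds of oxidised sulfur. On the same geometries the more reliable ωB97M-V/def2-TZVP gives gas-phase reaction energies of +9.9 kcal/mol for the methoxycarbonyl member and +10.9 kcal/mol for the isobutyl member.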